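The step is drawn as `c1cc(C(=O)[C:1]([C@H](O)c2ccc(cc2)[N+](=O)[O-])=[CH2:9])ccc1OC.F[C:3](F)F>>c1cc(ccc1[N+]([O-])=O)[C@H]([C:1]([CH2:9][C:3](F)(F)F)C(c1ccc(OC)cc1)=O)O`. On the left, C9 is a terminal methylene carbon joined by a double bond to C1. C1 carries two substituents: a carbonyl group, attached on its other side to a benzene ring with a methoxy group, and a stereogenic carbon bearing a hydroxyl group and a benzene ring with a nitro group. C3, the radical carbon of the partner, bears three fluorines. The step is an attack of a carbon radical at the methylene carbon of an alkene that bears a carbonyl group. One bond forms, C9-C3, and none breaks as drawn. C9-C1 falls to a single bond, and the product has its radical centre on C1, next to the carbonyl group.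

The drawn structures leave two matters open. How far apart are C9 and C3 in the transition state, and how much has C9-C1 changed there? The transition state has C9-C3 of length 2.52 Å at the saddle point, beside C9-C1 of length 1.34 Å in the transition structure. For comparison, the same bond shows a C9-C1 distance of 1.33 Å in the path's first minimum and a C9-C1 distance of 1.49 Å at the path's end. The new bond has C9-C3 at 1.51 Å at the path's end.

How large is the barrier, and where does the step come to rest in energy? OrbMol v2 (a neural network potential) gave both geometries and energies. Turning to the energies, the measure is gas-phase free energy (298 K, 1 atm, low modes treated after Grimme), from the two partners' complex. The saddle point carries a 2.6 kcal/mol barrier. For the whole step, the calculation gives a reaction energy of -40.1 kcal/mol, from the first minimum to the last. The start is one located arrangement of the partners, in one conformer, which need not be the lowest. The potential approximates ωB97M-V with def2-TZVPD.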